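`[H]/[N:1]=[C:6](\N)[C:2](=[O:8])[C:4](C)=[CH2:3]`

Student: How far does the barrier of this ring closure move when I change the level of theory?

Tutor: Start with the ring in which the bonds change. At the saddle point the reacting atoms form a ring of five atoms: N1, C6, C2, C4 and C3. The open-chain reactant is `[H]/[N:1]=[C:6](\N)[C:2](=[O:8])[C:4](C)=[CH2:3]`. In it, N1 is the imine nitrogen on C6, C6 is joined to the carbonyl carbon C2, C2 to C4, and C4 carries a methyl group and the terminal methylene C3. N1 and C3 are the two ends of this chain of five atoms, so joining them closes a ring. The product is `C[C:4]1=[C:2]([O-:8])[C:6](N)=[NH+:1][CH2:3]1`.

Now read the changes off the drawings. C3-N1 forms. C4-C3 drops to a single bond, and C2-C4 rises to a double bond. C2-O8 drops to a single bond, which leaves O8 with a formal negative charge, while N1 takes a formal positive charge.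

The saddle point and the minima on both sides of it were optimised at B3LYP-D3(BJ)/def2-SVP, and every other level is a single point on those geometries. Two questions are open. What does each change of level do to the barrier? And how high is the barrier at each level?

A convention comes before any energy: energies are given in electronic energy at B3LYP-D3(BJ)/def2-SVP in the gas phase, unless something else is named, and a barrier is counted from the minimum at the reactant end of the path.

Take the dispersion term by itself to begin with: at B3LYP-D3(BJ)/def2-SVP, in electronic energy, the D3(BJ) dispersion term moves the barrier, counted from the minimum at the reactant end of the path, by 0.3 kcal/mol, which counts as about the same. Next in the order of names comes a change of both functional and basis set: going from B3LYP-D3(BJ)/def2-SVP to M06-2X/def2-TZVP//B3LYP-D3(BJ)/def2-SVP, in electronic energy in the gas phase, raises the barrier, counted from the minimum at the reactant end of the path, by 3.3 kcal/mol. For the remaining level, going from B3LYP-D3(BJ)/def2-SVP to ωB97M-V/def2-TZVP//B3LYP-D3(BJ)/def2-SVP, in electronic energy in the gas phase, raises the barrier, counted from the minimum at the reactant end of the path, by 2.8 kcal/mol.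

With the shifts told, the heights themselves can stand side by side in one line. According to the calculation, the barrier in electronic energy above the minimum at the reactant end of the path in the gas phase, always with the saddle point and the minima on both sides as optimised at B3LYP-D3(BJ)/def2-SVP, comes to 25.0 kcal/mol at B3LYP-D3(BJ)/def2-SVP, 25.3 kcal/mol at B3LYP/def2-SVP, 28.3 kcal/mol at M06-2X/def2-TZVP and 27.8 kcal/mol at ωB97M-V/def2-TZVP.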